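`C=C[N:8]=[N+:5]=[N-:3].FC(F)[C:2]#[CH:7]>>C=C[n:8]1[n:5][n:3][c:2](C(F)F)[cH:7]1`

`C=C[N:8]=[N+:5]=[N-:3].c1coc([C:2]#[CH:7])n1>>C=C[n:8]1[n:5][n:3][c:2](-c2ncco2)[cH:7]1`

Read from left to right, both reactions drawn here are of one class: each is a 1,3-dipolar cycloaddition of an azide to an alkyne.

The difluoromethyl member and the oxazol-2-yl member start from the same azide: a vinyl group on N8, then the chain N8, N5, N3, ending at the terminal nitrogen N3. Each also has an alkyne with a hydrogen on its end carbon C7 and a substituent on C2. The same two new bonds form in both reactions, N8-C7 and N3-C2, so the two end nitrogens of the azide close onto the two alkyne carbons. Note for later: no bond breaks as drawn, and no atom leaves. N5-N3 and C7-C2 stay in place as ring bonds. The one change is the group on C2, and it sits directly on an atom that takes a new bond. In the difluoromethyl member that group is a carbon carrying two fluorines and one hydrogen. In the oxazol-2-yl member it is an oxazole ring, joined through the ring carbon between its oxygen and its nitrogen. Each product has a five-membered triazole ring made of N8, N5, N3, C2 and C7, with the vinyl group on N8, a hydrogen on C7 and the varied group on C2.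

The two barriers have the same kind of zero: the separated molecules; each structure is optimised at B3LYP-D3(BJ)/def2-SVP, and the harmonic frequencies are computed on it at the same level; the barriers are given at B3LYP-D3(BJ)/def2-SVP, in the gas phase, all of them; two barriers that lie 1.0 kcal/mol or less apart count as too close to call; a zero-point-corrected energy holds the electronic energy and the zero-point energy of the harmonic vibrations.

For the difluoromethyl member the barrier in electronic energy is 12.6 kcal/mol, for the oxazol-2-yl member it is 14.4 kcal/mol; the gap is 1.8 kcal/mol, and the lower barrier is the difluoromethyl member's.

In the zero-point-corrected energy, the difluoromethyl member has a barrier of 13.2 kcal/mol and the oxazol-2-yl member one of 14.9 kcal/mol; the gap is 1.7 kcal/mol, and the lower barrier is the difluoromethyl member's.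

The change from electronic energy to the zero-point-corrected energy moves the difluoromethyl member's barrier by +0.6 kcal/mol and the oxazol-2-yl member's by +0.5 kcal/mol: the gap (the oxazol-2-yl member's barrier less the difluoromethyl member's) goes from +1.8 kcal/mol to +1.7 kcal/mol and so moves by 0.1 kcal/mol.

Among 420 counted pairs that 327 reactions of the class form, the median size of a barrier's move is 0.7 kcal/mol, that of a gap's move 0.1 kcal/mol; 0.2 kcal/mol or less is the move of eight gaps in ten; among the 226 pairs with a called gap in electronic energy the order is the same in the zero-point-corrected energy for 208, the other way round for none and too close to call for 18; this pair is one of those counted.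

If a further pair of this class is in question, the gap in electronic energy stands for the gap in the zero-point-corrected energy, give or take 0.2 kcal/mol in eight cases of ten; a barrier by itself moves by 0.7 kcal/mol in the median, at least twice as far as a gap (0.1 kcal/mol); these numbers are on the change of the kind of energy alone, not on how true the harmonic treatment is.

Worked on this pair: a move of 0.1 kcal/mol, within the allowance of 0.2 kcal/mol; the pair's order holds: the difluoromethyl member has the lower barrier in electronic energy and in the zero-point-corrected energy.

How often such an estimate holds was counted on some computed cases of the class; for further cases it may hold less often.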